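The question is how the step `F[c:1]1nc[cH:9][n:8][n:4]1.CC(=O)c1ccc([C:5]#[CH:6])cc1>>CC(=O)c1ccc(-[c:5]2[c:1](F)nc[cH:9][cH:6]2)cc1.[N:8]#[N:4]` runs from the drawn structures through its transition state, and how high its barrier is.

Partner A is `F[c:1]1nc[cH:9][n:8][n:4]1`, which bears C1, N4, N8 and C9, and partner B is `[CH:6]#[C:5]c1ccc(C(C)=O)cc1`, which bears C5 and C6. Partner A is a six-membered ring with three nitrogens. C1 carries the fluorine and is bonded to N4 and to the ring nitrogen that bears no label. C9 carries a hydrogen and is bonded to N8 and to a ring carbon that also carries a hydrogen. N4 and N8 are bonded to each other. Across the triple bond of partner B, C5 carries the benzene ring with the acetyl group para to it, and C6 carries a hydrogen.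

Two bonds form, C1-C5 and C9-C6, and two break, C1-N4 and N8-C9. N4 and N8 leave as dinitrogen, `N#N`. The product `CC(=O)c1ccc(-c2cccnc2F)cc1` holds a new six-membered ring with one nitrogen. The step drawn here, read from left to right, is a Diels-Alder reaction of a triazine or pyridazine with an alkyne in which dinitrogen leaves in the same kinetic step. From the saddle point the path followed at this level leads down to the aromatic ring and dinitrogen and passes the bicyclic adduct's geometry without stopping at a minimum.

Three questions are open. Which of the two new bonds has come further at the saddle point? What are the ring bonds that must break doing meanwhile? Which partner gives electrons?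

The optimised saddle point has 2.42 Å for C1-C5 and 1.95 Å for C9-C6 and 1.36 Å for C1-N4 and 1.40 Å for N8-C9 at the transition state. It carries a single imaginary frequency of 508i cm-1, and of the stretching of the four forming and breaking bonds in the imaginary mode, C9-C6 makes up 72%.

Charges are IAO charges and bond orders are Wiberg bond orders in the IAO basis, at B3LYP-D3(BJ)/def2-SVP. On the new bonds, the bond order of C9-C6 at the transition state, 0.47, is larger than that of C1-C5, 0.21. In terms of progress, C9-C6 has made 33% of its change in bond order at the transition state, and C1-C5 has made 16% of its change in bond order.

Now the ring bonds that must break. C1-N4 has made 12% of its change in bond order, and N8-C9 has made 20% of its change in bond order. Along the path C1-N4 lags behind C9-C6, and along the path N8-C9 lags behind C9-C6. Along the path N8-C9 and C1-N4 change together. Between the two departing nitrogens the calculation has a bond order of 1.59 for N4-N8 at the transition state.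

Where on the path does this point lie? The four forming and breaking bonds have made 20% of their change in bond order on average, and the saddle point is early. The path runs in two stages through a single transition state, with no minimum between them.

As for the electrons, the gap from the HOMO of partner B to the LUMO of partner A at B3LYP-D3(BJ)/def2-SVP, 4.2 eV, is smaller than the gap from the HOMO of partner A to the LUMO of partner B at B3LYP-D3(BJ)/def2-SVP, 5.0 eV. At the saddle point, partner B has given up 0.06 e of charge at the transition state.

What does it cost to bend each partner into this shape? Unless something else is named, barriers are counted from the separated molecules and given in electronic energy, in the gas phase, at ωB97M-V/def2-TZVP//B3LYP-D3(BJ)/def2-SVP. The electronic distortion energy of partner A at B3LYP-D3(BJ)/def2-SVP in the gas phase, 22.2 kcal/mol, is larger than that of partner B, 11.7 kcal/mol. Contact between the bent partners brings an electronic interaction energy of -14.6 kcal/mol between the two distorted partners at the transition state at B3LYP-D3(BJ)/def2-SVP in the gas phase.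

How high is the barrier? The climb comes out as a 24.8 kcal/mol barrier above the separated molecules, in electronic energy at ωB97M-V/def2-TZVP//B3LYP-D3(BJ)/def2-SVP in the gas phase.

Where does the step end? It ends with a reaction energy of -100.5 kcal/mol between the separate, relaxed molecules of the two sides, in electronic energy at ωB97M-V/def2-TZVP//B3LYP-D3(BJ)/def2-SVP in the gas phase.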